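`C[CH:8]1[C:1](N)=[N+:6]=[C-:3][NH:9]1`

Let us start at the board with the ring of five atoms in which everything happens: C8, C1, N6, C3 and N9. In the reactant, `C[CH:8]1[C:1](N)=[N+:6]=[C-:3][NH:9]1`, these atoms are the ring itself. C8 carries a methyl group and a hydrogen, C1 carries the amino group, N6 is drawn with the positive formal charge, C3 with the negative one, and N9 carries a hydrogen and closes the ring back to C8.

Now the product, `C/[CH:8]=[C:1](\N)[N:6]=[C:3]=[NH:9]`. It is an open chain. C8-N9 breaks, and that is the only bond that breaks; no bond forms. Around the rest of the loop the drawing shifts. C1-C8 rises to a double bond. C1-N6 drops to a single bond. N9-C3 rises to a double bond. That leaves C3 doubly bonded to a nitrogen on each side, with the formal charges gone.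

So what do we want to know as we walk along the path? How long is C8-N9 at each place where we stop, and what does the molecule cost in energy there? Where on the way does the transition state lie? Do the bonds change in one go or in separate phases? And how high is the barrier?

Two conventions go on the board. For the bonds, bond orders are Wiberg bond orders in the IAO basis. For the energies, barriers are counted from the minimum at the reactant end of the path; unless something else is named they are given in electronic energy, in the gas phase, at B3LYP-D3(BJ)/def2-SVP.

We set out from the reactant end and keep our eyes on the bond between the methyl-bearing carbon and the ring nitrogen that carries a hydrogen. At our opening stop on the way up, the calculation finds that at 23% of the stretch of the path in which the bonds change the electronic energy at B3LYP-D3(BJ)/def2-SVP in the gas phase is 20.5 kcal/mol above the minimum at the reactant end of the path, with C8-N9 at 1.79 Å (bond order 0.74).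

Next we ask where the top is. In the calculation, the transition state comes at 53% of the stretch of the path in which the bonds change, and judged by how far the bond changes have come, the transition state is central. As for the question of phases, along the path the bonds change in one stage.

With the top located, we can write its height beside it. The path's own level gives a barrier in electronic energy above the minimum at the reactant end of the path at B3LYP-D3(BJ)/def2-SVP in the gas phase that comes to 27.7 kcal/mol. On the same geometries, the second level gives a barrier in electronic energy above the minimum at the reactant end of the path at ωB97M-V/def2-TZVP//B3LYP-D3(BJ)/def2-SVP in the gas phase that comes to 36.9 kcal/mol.

What remains is the far side of the hill. There we look once again at the distance between C8 and N9, now the two ends of what is becoming an open chain, and at the energy that goes with it. Close to the product end, at 99% of the stretch of the path in which the bonds change the electronic energy at B3LYP-D3(BJ)/def2-SVP in the gas phase is 15.2 kcal/mol above the minimum at the reactant end of the path, with C8-N9 at 2.58 Å (bond order 0.08).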